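`Cl[c:2]1o[cH:9][cH:6][cH:4]1.N#C/[CH:1]=[CH:3]/Cl`

I start with the ring in which the bonds change. At the saddle point the reacting atoms form a ring of six: C1, C2, C4, C6, C9 and C3. The arrangement is endo.

Now the molecules. The furan is `Cl[c:2]1o[cH:9][cH:6][cH:4]1`. It carries a chlorine on C2, and C9 is the other carbon next to the ring oxygen. The alkene is `N#C/[CH:1]=[CH:3]/Cl`. Its cyano group stands on C1 and its chlorine on C3.

I read the changes off the drawings. C2-C1 forms. C9-C3 forms. That makes two new bonds. C2-C4 drops to a single bond. C6-C9 drops to a single bond. C1-C3 drops to a single bond. C4-C6 rises to a double bond. The product is `N#C[C@@H:1]1[C@@:2]2(Cl)O[C@H:9]([CH:6]=[CH:4]2)[C@H:3]1Cl`, a bicycle with the oxygen as a bridge from C2 to C9.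

The step is clear to me. I turn to its energy and fix my convention: barriers are counted from the separated molecules; unless something else is named they are given in electronic energy, in the gas phase, at B3LYP-D3(BJ)/def2-SVP. The saddle point and the minima on both sides were optimised at B3LYP-D3(BJ)/def2-SVP. Every other level is a single point on those structures.

What is open? How high is the barrier? What does each of the three other levels do to it? I take the shifts one level at a time.

In electronic energy in the gas phase, the change from B3LYP-D3(BJ)/def2-SVP to M06-2X/6-311+G(d,p)//B3LYP-D3(BJ)/def2-SVP moves the barrier, counted from the separated molecules, by 0.5 kcal/mol, which counts as about the same.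

I keep that exchange-correlation choice and take its other basis set. In electronic energy in the gas phase, the change from B3LYP-D3(BJ)/def2-SVP to M06-2X/def2-TZVP//B3LYP-D3(BJ)/def2-SVP raises the barrier, counted from the separated molecules, by 4.1 kcal/mol.

One level remains. In electronic energy in the gas phase, the change from B3LYP-D3(BJ)/def2-SVP to ωB97X-D/6-311+G(d,p)//B3LYP-D3(BJ)/def2-SVP raises the barrier, counted from the separated molecules, by 3.4 kcal/mol.

Now the barriers themselves, in the same order of levels. On the geometry's own level the calculation finds a 16.7 kcal/mol barrier in electronic energy above the separated molecules at B3LYP-D3(BJ)/def2-SVP in the gas phase. Next in my list stands a 17.2 kcal/mol barrier in electronic energy above the separated molecules at M06-2X/6-311+G(d,p)//B3LYP-D3(BJ)/def2-SVP in the gas phase. Then I note a 20.8 kcal/mol barrier in electronic energy above the separated molecules at M06-2X/def2-TZVP//B3LYP-D3(BJ)/def2-SVP in the gas phase. The list closes with a 20.1 kcal/mol barrier in electronic energy above the separated molecules at ωB97X-D/6-311+G(d,p)//B3LYP-D3(BJ)/def2-SVP in the gas phase.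

What does the step give back? The reaction energies get a paragraph of their own. I write down a reaction energy in electronic energy between the separate, relaxed molecules of the two sides at B3LYP-D3(BJ)/def2-SVP in the gas phase that comes to -10.6 kcal/mol. The second entry is a reaction energy in electronic energy between the separate, relaxed molecules of the two sides at M06-2X/6-311+G(d,p)//B3LYP-D3(BJ)/def2-SVP in the gas phase that comes to -16.4 kcal/mol. The third entry is a reaction energy in electronic energy between the separate, relaxed molecules of the two sides at M06-2X/def2-TZVP//B3LYP-D3(BJ)/def2-SVP in the gas phase that comes to -11.7 kcal/mol. The fourth entry is a reaction energy in electronic energy between the separate, relaxed molecules of the two sides at ωB97X-D/6-311+G(d,p)//B3LYP-D3(BJ)/def2-SVP in the gas phase that comes to -16.0 kcal/mol.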